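`[CH2:2]=[NH+:8][CH2-:1].c1coc([C:3]#[CH:4])n1`

Two new bonds have to be made here, C2-C4 and C1-C3, and the reaction as drawn is `[CH2:2]=[NH+:8][CH2-:1].c1coc([C:3]#[CH:4])n1>>c1coc([C:3]2=[CH:4][CH2:2][NH:8][CH2:1]2)n1`. On the left stand two partners. In `[CH2:2]=[NH+:8][CH2-:1]` three atoms run in a chain: C2 is doubly bonded to N8, N8 carries a formal positive charge and a hydrogen, and C1, singly bonded to N8, carries a formal negative charge. In `c1coc([C:3]#[CH:4])n1` a triple bond joins C3 and C4. C3 carries the oxazole ring, and C4 carries a hydrogen.

On the right, `c1coc([C:3]2=[CH:4][CH2:2][NH:8][CH2:1]2)n1` holds a new five-membered ring of C1, N8, C2, C4 and C3, with the oxazole ring on C3. C2-N8 drops to a single bond. C4-C3 is a triple bond on the left and a double bond on the right. C4 carries a hydrogen on both sides, and C1 and C2 each keep two hydrogens. Every atom of the two partners is in the new molecule.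

The step drawn here, read from left to right, is a 1,3-dipolar cycloaddition of an azomethine ylide to an alkyne.

C1 and C2 are the ends of the chain through N8, and C3 and C4 are the ends of the triple bond. Each end of the chain has to reach one end of the triple bond, C1 going to C3 and C2 going to C4. Along the path the bonds change in one stage.

Unless the sentence names something else, read every energy as electronic energy at B3LYP-D3(BJ)/def2-SVP in the gas phase and every barrier as measured from the complex of the two partners. Bond orders are Wiberg bond orders in the IAO basis.

Where on the path does the transition state lie? The transition state comes at 17% of the stretch of the path in which the bonds change.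

The atoms to look at now are C2 and C4, and C1 and C3. The point at 17% of the stretch of the path in which the bonds change has an electronic energy at B3LYP-D3(BJ)/def2-SVP in the gas phase of 1.3 kcal/mol above the complex of the two partners, with 2.45 Å for C2-C4 (bond order 0.22), 2.67 Å for C1-C3 (0.13).

How high is the climb to this transition state? It comes out as a barrier of 1.3 kcal/mol in electronic energy above the complex of the two partners at B3LYP-D3(BJ)/def2-SVP in the gas phase. Next to it stands a barrier of 2.1 kcal/mol in electronic energy above the complex of the two partners at ωB97M-V/def2-TZVP//B3LYP-D3(BJ)/def2-SVP in the gas phase.

Is this transition state early or late? Early or late is judged here by the bond orders: on average the two forming bonds have come 14% of their way at the transition state (early under 40%, late over 60%), which makes it early; the place on the way, in per cent of the stretch, is a second measure.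

Further along the path, the atoms to watch remain C1 and C3, and C2 and C4. The point at 74% of the stretch of the path in which the bonds change has an electronic energy at B3LYP-D3(BJ)/def2-SVP in the gas phase of 37.6 kcal/mol below the complex of the two partners, with 1.67 Å for C2-C4 (bond order 0.91), 2.02 Å for C1-C3 (0.70). The path goes on beyond the point at 74% of that stretch: the energy there is still 44.8 kcal/mol above the minimum at the product end of the path. The step as a whole shows a reaction energy that comes to -82.4 kcal/mol in electronic energy between the minima at the two ends of the path at B3LYP-D3(BJ)/def2-SVP in the gas phase.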